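The reactant `[H]/N=[C:7](\[C:1](C)=O)[CH:8]=[CH2:9]` is a short conjugated chain. The imine carbon C7 bears the imine nitrogen with its hydrogen, the acetyl carbon C1 and the vinyl carbon C8, and C8 is doubly bonded to the terminal methylene carbon C9. C1 carries a methyl group and the carbonyl oxygen. Both channels cut the acetyl group from C7 and set it down elsewhere on the three-carbon unit C7, C8, C9.

In channel 1, `[H]/N=[C:7](\[C:1](C)=O)[CH:8]=[CH2:9]>>C[C:1](=O)[CH2:9][CH:8]=[C:7]=N`, C1-C7 breaks and C1-C9 forms. In the drawn product C7-C8 rises to a double bond and C8-C9 drops to a single bond, which leaves a cumulated unit of C8, C7 and nitrogen next to a methylene group. In channel 2, `[H]/N=[C:7](\[C:1](C)=O)[CH:8]=[CH2:9]>>[H]/N=[C:7]1/[CH2:9][CH:8]1[C:1](C)=O`, C1-C7 breaks as well, C1-C8 forms, and C7-C9 forms. The product `[H]/N=C1/CC1C(C)=O` holds a three-membered carbon ring with the imine double bond outside it and the acetyl group on a ring carbon. In both channels the reacting atoms form a ring of four atoms at the transition state.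

The forecaster reasoned that in channel 1 the nitrogen lone pair and the imine pi bond could take up the electron deficiency developing at C7, and that the carbonyl oxygen could help in a bridged arrangement. It reasoned that the cumulene product should be a comfortable one, so that the saddle point would not need much energy. For channel 2 the forecaster argued that the chain would have to bend into a small ring while the acetyl group shifts with little electronic help. The forecaster expected that channel 1 would have the lower barrier, with a definite gap between the two.

On the energy convention: energies are given in electronic energy at B3LYP-D3/TZVP in the gas phase, unless something else is named, and a barrier is counted from the reactant as the data set optimised it on its own. The energies are the RGD1 data set's own, at B3LYP-D3/TZVP; the set assigned each saddle point to its reaction with a trained classifier and reports no path followed from any of them at a DFT level; bond orders and charges are ours, at B3LYP-D3(BJ)/def2-SVP on the data set's geometries. The blind forecast that channel 1 would have the lower barrier holds: the barrier in electronic energy at B3LYP-D3/TZVP in the gas phase (above the reactant as the data set optimised it on its own) on channel 2, 94.2 kcal/mol, is higher than that on channel 1, 73.1 kcal/mol. On the size of the separation, the blind forecast of 12.0 kcal/mol for the gap by which channel 1 would lie below the other, both barriers taken in electronic energy at B3LYP-D3/TZVP in the gas phase (above the reactant as the data set optimised it on its own), came out 9.1 kcal/mol too small.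

The geometries come next. The saddle point of channel 1 shows lengths of 2.02 Å for C1-C9 and 1.96 Å for C1-C7 at the transition state of channel 1. For what follows, bond orders are Wiberg bond orders in the IAO basis, at B3LYP-D3(BJ)/def2-SVP on the data set's geometries. On the two bonds to the acetyl carbon: C1-C9 stands at 47% of its change in bond order at the transition state of channel 1, and C1-C7 stands at 54% of its change in bond order.

The optimised saddle point of channel 2 has lengths of 2.18 Å for C1-C8 and 1.63 Å for C7-C9 and 1.72 Å for C1-C7 at the transition state of channel 2. For the ring-closing bond, C7-C9 stands at 71% of its change in bond order; for the two bonds to C1, C1-C8 stands at 22% of its change in bond order, and C1-C7 stands at 40% of its change in bond order. Within this one structure, at the transition state of channel 2, C7-C9 is further along than C1-C8, and at the transition state of channel 2, C1-C7 is less advanced than C7-C9. As to position between the two sides, the transition state is central in both channels.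

For the two product sides, the reaction energy in electronic energy at B3LYP-D3/TZVP in the gas phase (between the molecules of the two sides, each as the data set optimised it on its own) on channel 2, 15.6 kcal/mol, is higher than that on channel 1, 3.7 kcal/mol.

Set against each other, the barrier in electronic energy at B3LYP-D3/TZVP in the gas phase (above the reactant as the data set optimised it on its own) of channel 2 lies 21.1 kcal/mol above that of channel 1. In the calculation, channel 1 has the lower barrier of the two channels told here.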